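`Clc1cccc([N:8]=[N+:2]=[N-:7])c1.C1C[CH:6]=[CH:5]O1`

I begin with the ring: five atoms, N8, N2, N7, C5 and C6. Here the bonds change. I write the step down: `Clc1cccc([N:8]=[N+:2]=[N-:7])c1.C1C[CH:6]=[CH:5]O1>>Clc1cccc([N:8]2[N:2]=[N:7][C@H:5]3OCC[C@@H:6]23)c1`

The step drawn here, read from left to right, is a 1,3-dipolar cycloaddition of an azide to an alkene.

I read the left side. N8 is the azide nitrogen that carries the benzene ring. That benzene ring has a chlorine meta to the azide. N2 sits in the middle of the azide chain with a formal plus charge. N7 stands at the outer end with a formal minus charge. The partner is a five-membered ring with one oxygen and one double bond. That double bond is C6-C5. C5 is bonded to the ring oxygen. C6 is bonded to a methylene group.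

Now the right side. N8 is bonded to C6. N7 is bonded to C5. So two bonds form: N8-C6 and N7-C5. I commit to that count. C6-C5 drops to a single bond. N8-N2 drops to a single bond. The formal charges on N2 and N7 are gone. The new ring shares C6-C5 with the oxygen ring. The chlorine and the benzene ring stay as they were.

The drawing settles what is joined to what, and it stops there. I need the path for the rest, and I follow it from the reactant end.

Along the path the bonds change in one stage. I take up the energies and bond orders now. The level is B3LYP-D3(BJ)/def2-SVP in the gas phase, the energies are given in electronic energy and a barrier is counted from the complex of the two partners, unless something else is named. By bond order is meant the Wiberg bond order in the IAO basis, by charge the IAO charge.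

My eye goes to N8-C6 and N7-C5: 23% of the way along the stretch of the path in which the bonds change, the electronic energy at B3LYP-D3(BJ)/def2-SVP in the gas phase lies 18.5 kcal/mol above the complex of the two partners; N8-C6 measures 2.36 Å (bond order 0.15), N7-C5 measures 2.34 Å (0.17).

Where on this stretch does the transition state stand for the ring of N8, N2, N7, C5 and C6? The transition state lies at 41% of the stretch of the path in which the bonds change.

How high is the barrier for forming N8-C6 and N7-C5? The calculation finds a barrier that comes to 21.0 kcal/mol in electronic energy above the complex of the two partners at B3LYP-D3(BJ)/def2-SVP in the gas phase. Beside it I set a barrier that comes to 25.9 kcal/mol in electronic energy above the complex of the two partners at ωB97M-V/def2-TZVP//B3LYP-D3(BJ)/def2-SVP in the gas phase.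

How far have N8-C6 and N7-C5 come at the transition state? The two forming bonds have made 34% of their change in bond order at the transition state, on average: by that measure (under 40% early, over 60% late) it is early; where it lies on the way, in per cent of the stretch, is another measure.

I go on along the path and read N8-C6 and N7-C5 again: 51% of the way along the stretch of the path in which the bonds change, the electronic energy at B3LYP-D3(BJ)/def2-SVP in the gas phase lies 19.9 kcal/mol above the complex of the two partners; N8-C6 measures 2.09 Å (bond order 0.42), N7-C5 measures 2.02 Å (0.47).

At 51% of that stretch the path is not yet at its end: the energy there lies 43.5 kcal/mol above the minimum at the product end of the path.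

The step carries a -23.6 kcal/mol reaction energy in electronic energy between the minima at the two ends of the path at B3LYP-D3(BJ)/def2-SVP in the gas phase.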